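`C/[C:4](CC#N)=[S+:5]\[O-:1].C[C:8]#[C:9]Br>>C[C@@:4]1(CC#N)[S:5][O:1][C:8](C)=[C:9]1Br`

`CC/[C:4](C)=[S+:5]/[O-:1].C[C:8]#[C:9]Br>>CC[C@@:4]1(C)[S:5][O:1][C:8](C)=[C:9]1Br`

The two reactions shown share their class: either one, taken from left to right as drawn, is a 1,3-dipolar cycloaddition of a sulfine (a thiocarbonyl oxide) to an alkyne.

Both reactions have the same alkyne on the left-hand side: a methyl group on C8, a bromine atom on C9, and a triple bond between these two carbons. Its partner in each reaction is a sulfine, in which C4 is double-bonded to S5, and S5, with a formal positive charge, is bonded to O1, with a formal negative charge. The right-hand side is one neutral molecule containing a ring of five atoms, running C4, S5, O1, C8, C9 and back to C4. Two bonds are new on that side: C4-C9 forms and O1-C8 forms. The double bond C4-S5 drops to a single bond, the triple bond C9-C8 drops to a double bond, and the formal charges on S5 and O1 are gone. The one group that differs is on C4: a cyanomethyl group in the cyanomethyl member, an ethyl group in the ethyl member. On the left-hand side it stands on the doubly bonded carbon C4. On the right-hand side it stands on the same atom, now a ring carbon bonded to S5 and C9. It therefore sits directly on an atom whose bonds change. Each group is attached through a methylene carbon, which carries the cyano group in one member and a terminal methyl group in the other.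

Lower means further towards the negative; at 1.0 kcal/mol or less apart, two reaction energies are too close to call; both reaction energies are defined alike: the difference between the separate, relaxed molecules of the two sides, with the left-hand side subtracted; structures are not part of the comparison: reactants and products are the gas-phase ones in both media; only the medium changes; the reaction energies stay electronic and at B3LYP-D3(BJ)/def2-SVP.

In the gas phase the cyanomethyl member shows a reaction energy of -67.2 kcal/mol, the ethyl member one of -66.4 kcal/mol: too close to call, the difference being 0.8 kcal/mol.

In a conductor-like polarizable continuum model of acetonitrile, -62.7 kcal/mol is computed as the reaction energy of the cyanomethyl member, -61.2 kcal/mol as that of the ethyl member; the two differ by 1.5 kcal/mol, with the cyanomethyl member the lower.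

The difference, the ethyl member's reaction energy less the cyanomethyl member's, is itself a reaction energy: that of a formal exchange, the ethyl member's reaction run forwards and the cyanomethyl member's run backwards.

On going from the gas phase to the conductor-like model of acetonitrile the reaction energy of the cyanomethyl member shifts by +4.5 kcal/mol, the one of the ethyl member by +5.2 kcal/mol; the difference between the two changes by 0.7 kcal/mol, from +0.8 kcal/mol to +1.5 kcal/mol.

The count for this class covers 566 pairs built from 461 reactions: by size, reaction energies shift by 4.7 kcal/mol in the median and differences change by 0.5 kcal/mol; eight in ten differences change by no more than 1.0 kcal/mol; ranking is possible in the gas phase for 435 pairs: in the conductor-like model of acetonitrile the ranking comes out the same in 411, opposite in 1, too close to call in 23; this pair is one of the pairs counted for the class.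

On a further pair from this class, estimate the difference in the conductor-like model of acetonitrile by the one in the gas phase; eight times out of ten the two lie within 1.0 kcal/mol; the lower member stays the lower in 411 of 435 pairs that can be ranked; one reaction energy alone shifts by 4.7 kcal/mol in the median, at least double the 0.5 kcal/mol of a difference; what is measured is the change of medium, not the error of the continuum model.

The rule, applied to this pair, misses by 0.7 kcal/mol, within the 1.0 kcal/mol allowed; and a ranking is possible in the conductor-like model of acetonitrile (the cyanomethyl member lower) but not in the gas phase.

How often such an estimate holds was counted on some computed cases of the class; for further cases it may hold less often.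

The def2-SVP basis is too small for the bonds of oxidised sulfur. B3LYP-D3(BJ)/def2-SVP puts the gas-phase reaction energies too low: on the same geometries ωB97M-V/def2-TZVP gives -57.3 kcal/mol for the cyanomethyl member and -55.9 kcal/mol for the ethyl member.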